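Note to self: start with the groups at the reacting atoms in `F/[CH:5]=[CH:4]/[CH2:6][B:2]1OCCO1>>F[C@@H:5]([CH:4]=[CH2:6])[B:2]1OCCO1`. C5 carries fluorine and one hydrogen and is one end of the C4-C5 double bond. C4, the other end, carries one hydrogen and links to C6. C6 is a methylene carbon bearing B2. The drawing puts fluorine and C6 on opposite sides of that double bond. B2 carries two oxygens and C6 and has no formal charge. Those two oxygens are joined by a two-carbon bridge, and with boron they make a five-membered ring. As drawn, from left to right, this step is a 1,3-borotropic shift of an allylboron compound.

Now the bonds. The three-carbon chain C6, C4, C5 stays intact, and boron changes carbon along it: B2-C6 breaks and B2-C5 forms. One bond forms and one breaks. C4-C5 drops to a single bond and C6-C4 rises to a double bond, so the double bond moves one position along the chain. The ring on boron is drawn the same on both sides, with both boron-oxygen bonds in place. Fluorine stays on C5, and each hydrogen stays on its carbon, so reactant and product are isomers. What is new in `[CH2:6]=[CH:4][C@H:5](F)[B:2]1OCCO1`: C5 bears fluorine, hydrogen, boron and C4, four different groups, and is drawn with one defined configuration, while C6 is a methylene end with no boron on it.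

Geometries from B3LYP-D3(BJ)/def2-SVP; on them electronic energies in the gas phase, barriers from the reactant at its lowest located minimum. -1.1 kcal/mol: by so much this step's barrier moves from B3LYP/def2-SVP, 48.4 kcal/mol, to B3LYP-D3(BJ)/def2-SVP, 47.3 kcal/mol. The class's own record, 131 steps computed alike: a median move of -2.2 kcal/mol, eight of ten from -3.0 kcal/mol to -1.4 kcal/mol: this step lies over the upper end of that span. The barrier at B3LYP/def2-SVP with the class's median added came within 0.8 kcal/mol of the barrier at B3LYP-D3(BJ)/def2-SVP in eight of ten or more of these steps: allow for as much on a next step of the class. For this step the sum is 46.2 kcal/mol and the barrier at B3LYP-D3(BJ)/def2-SVP 47.3 kcal/mol: 1.1 kcal/mol apart, outside the allowance; with nothing added the two barriers lie 1.1 kcal/mol apart; this step is one of the 131 steps counted.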